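Start with what the reactant carries, `c1ccc([C:4]2=[C:10](C3OCCO3)[C:2](=[O:5])[C:3](=[O:6])[O:1]2)cc1`: a phenyl group stands on C4, and a dioxolane ring stands on C10, joined through the carbon between its two oxygens. The main ring of this molecule has five members. Walk round it and you meet O1, C4, C10, C2 and C3, and then you are back at O1. C4 and C10 share the one double bond inside that ring. C2 carries O5 as a ketone oxygen. C3 carries O6 as a carbonyl oxygen and is also bonded to O1, so C3 is the carbonyl carbon of a cyclic ester. You therefore have two carbonyl groups side by side at C2 and C3, with the dioxolane ring on the carbon next to C2 and the phenyl group on the carbon next to O1.

Now take the whole reaction as drawn: `c1ccc([C:4]2=[C:10](C3OCCO3)[C:2](=[O:5])[C:3](=[O:6])[O:1]2)cc1>>[O+:6]#[C-:3].c1ccc([C:4](=[O:1])[C:10](C2OCCO2)=[C:2]=[O:5])cc1`.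

The step drawn here, read from left to right, is a loss of carbon monoxide from a furan-2,3-dione to an alpha-oxoketene.

Which bonds have to go? Two bonds break, O1-C3 and C3-C2, and they are the two ring bonds at C3. No new bond forms between atoms that were apart. Cut both, and C3 leaves the ring with O6 as `[C-:3]#[O+:6]`, so C3-O6 rises to a triple bond in that small molecule.

What is left of the ring? You now have an open chain, `[O:5]=[C:2]=[C:10]([C:4](=[O:1])c1ccccc1)C1OCCO1`, and you can follow it atom by atom. O1 stays on C4, and O1-C4 rises to a double bond, which gives a ketone carrying the phenyl group. C10-C4 drops to a single bond. C2-C10 rises to a double bond. C2 still holds O5, so C2 is now the middle carbon of the ketene unit, with a double bond on either side.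

Where do the two groups end up? The phenyl group stays on C4, now the ketone carbon. The dioxolane ring stays on C10, which now stands between the ketone carbon and the ketene carbon. Neither group has a bond on the list of changes, yet each sits directly on a carbon whose ring bonds are rewritten.

How far a bond has come means the share that it has made of its change in Wiberg bond order between the path's two ends; energies are electronic, at B3LYP-D3(BJ)/def2-SVP, in the gas phase, counted from the minimum at the reactant end of the path.

This step's barrier is 32.4 kcal/mol and its reaction energy +21.2 kcal/mol.

At the saddle point O1-C3 measures 2.09 Å (bond order 0.23) and C3-C2 measures 2.13 Å (bond order 0.32).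

At the saddle point the two breaking bonds have come 70% of their way on the mean; its class, 158 steps computed alike, has a median of 69%, with eight of ten from 65% to 74%: this step lies inside that span.

Halved at the median of their reaction energies, +18.8 kcal/mol, these steps show a median of 67% at the saddle points of the less uphill half and of 72% in the other half: in this class the bonds have come less far at the saddle points of the less uphill steps; this step is of the more uphill half.

Three classes, computed alike and ordered by their median reaction energies, each with that median and, behind it, the median of how far the bonds have come at its saddle points: 3,848 steps of the kind a Diels-Alder reaction: -34.9 kcal/mol, 35%; 195 steps of the kind a rearrangement of an isocyanide to a nitrile: -19.3 kcal/mol, 61%; this step's own class, 158 steps: +18.8 kcal/mol, 69%.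

In 78 of every 100 steps of this step's class the bond that stands in O1-C3's place is further along at the saddle point than the one in C3-C2's, in 0 the other way round; in 22 the two are level or no call can be made; for this step no call can be made. This step's reaction energy is better taken from ωB97M-V/def2-TZVP, which on the same geometries gives +13.8 kcal/mol. At ωB97M-V/def2-TZVP the median reaction energy for this step's class would be about +12 kcal/mol in place of +18.8 kcal/mol.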